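In `CC[CH:5]([N:3]=[CH2:1])[CH:9]=O>>CC/[CH:5]=[N:3]/[CH2:1][CH:9]=O` the bond to be made is C1-C9 and the bond to be broken is C9-C5. Steps of two public data sets, computed anew, with the same pattern of forming, breaking and order-changing bonds between the same elements make up its class. The reactant is one neutral molecule that holds an imine and an aldehyde on the same carbon. C5 carries four different substituents: a hydrogen, an ethyl group, the nitrogen N3 and the formyl carbon C9; the drawing assigns this centre no configuration. N3 bears no hydrogen: it is singly bonded to C5 and doubly bonded to C1. C1 is a methylene end, with two hydrogens and no other substituent. C9 holds one hydrogen and a double bond to an oxygen, and that carbon-oxygen double bond is drawn on both sides of the reaction. The ethyl group also stands on C5 on both sides, and no hydrogen changes its atom.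

The step is an intramolecular shift of the formyl group: it leaves C5 and attaches at C1, the far end of the chain C5, N3, C1. In the same step C5-N3 rises to a double bond and C1-N3 drops to a single bond. At the saddle point the reacting atoms C1, N3, C5 and C9 form a ring of four atoms. The product is an isomer of the reactant, with a new imine double bond at C5, which now bears a hydrogen and the ethyl group, and with C1 now a methylene carrying the formyl group. As drawn, the ethyl group and C1 lie trans across the new double bond.

Geometries from B3LYP-D3(BJ)/def2-SVP; on them electronic energies in the gas phase, barriers from the minimum at the reactant end of the path. From B3LYP/def2-SVP to B3LYP-D3(BJ)/def2-SVP this step's barrier goes from 67.2 kcal/mol to 67.1 kcal/mol: by -0.1 kcal/mol. For that change the class's median is -0.6 kcal/mol over 135 steps computed alike; eight of ten lie between -1.4 kcal/mol and +0.3 kcal/mol; this step lies inside that span. For a next step of this class computed alike: add the class's median to the barrier at B3LYP/def2-SVP and allow for 0.9 kcal/mol: in eight of ten or more of these steps the sum lay that near the barrier at B3LYP-D3(BJ)/def2-SVP. For this step too the sum came within the allowance: 66.6 kcal/mol, 0.5 kcal/mol from its barrier at B3LYP-D3(BJ)/def2-SVP; without the median added the miss is 0.1 kcal/mol; this step is one of the 135 steps counted.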